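Student: When people quote "the barrier" of this reaction, which number do they mean?

Tutor: Look at the drawing first: `CC[C:2]#[N+:9][CH2-:4].C1C[CH:8]=[CH:6]O1>>CC[C:2]1=[N:9][CH2:4][C@H:8]2CCO[C@@H:6]12`. The left-hand molecule is a chain in which C2 carries an ethyl group, C4 is a methylene end with the formal minus charge, and N9, with the formal plus charge, is bonded to both. The second molecule is a five-membered ring with one oxygen in it. Its double bond joins C6, which is bonded to the ring oxygen, to C8, which is bonded to a ring methylene group. Two bonds form, C2-C6 and C4-C8, while C2-N9 drops from a triple to a double bond and C6-C8 drops to a single bond. The ethyl group stays on C2 and the ring oxygen stays on C6. The product is a pair of fused five-membered rings.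

The step drawn here, read from left to right, is a 1,3-dipolar cycloaddition of a nitrile ylide to an alkene.

Several numbers, all correct, can belong to this one saddle point, so your question splits in three. How high is the saddle point at the start of the count? What becomes of that number as the kind of energy changes? And what becomes of it when the count starts somewhere else?

Before any number, the convention: what follows is electronic energy at ωB97M-V/def2-TZVP on geometries from B3LYP-D3(BJ)/def2-SVP in the gas phase, with each barrier counted from the separated molecules, wherever nothing else is named. For this step the calculation finds a barrier of 8.3 kcal/mol in electronic energy above the separated molecules at ωB97M-V/def2-TZVP//B3LYP-D3(BJ)/def2-SVP in the gas phase.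

Now go from one kind of energy to the next. With zero-point energy, the step has a barrier of 9.3 kcal/mol in electronic energy with zero-point energy above the separated molecules at ωB97M-V/def2-TZVP//B3LYP-D3(BJ)/def2-SVP in the gas phase. Enthalpy comes next, with a barrier of 8.8 kcal/mol in enthalpy above the separated molecules at ωB97M-V/def2-TZVP//B3LYP-D3(BJ)/def2-SVP in the gas phase. Free energy follows, in its harmonic form, with a barrier of 21.4 kcal/mol in free energy (harmonic, 1 atm) above the separated molecules at ωB97M-V/def2-TZVP//B3LYP-D3(BJ)/def2-SVP in the gas phase.

The soft vibrations can be handled another way. Grimme's treatment places the entropy of each vibration between that of a harmonic oscillator and that of a free rotor, closer to the rotor the softer the vibration, and it leaves zero-point energy and enthalpy harmonic. That treatment brings a barrier of 22.1 kcal/mol in free energy (low modes after Grimme, 1 atm) above the separated molecules at ωB97M-V/def2-TZVP//B3LYP-D3(BJ)/def2-SVP in the gas phase.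

The standard state is the last thing to vary. The harmonic count becomes a barrier of 19.5 kcal/mol in free energy (harmonic, 1 M) above the separated molecules at ωB97M-V/def2-TZVP//B3LYP-D3(BJ)/def2-SVP in the gas phase. The count with Grimme's treatment becomes a barrier of 20.2 kcal/mol in free energy (low modes after Grimme, 1 M) above the separated molecules at ωB97M-V/def2-TZVP//B3LYP-D3(BJ)/def2-SVP in the gas phase.

So far every count began at the separated molecules. The two partners also form a complex at the reactant end of the path, and that complex is a second zero. From there the saddle point has a barrier of 12.7 kcal/mol in electronic energy above the complex of the two partners at ωB97M-V/def2-TZVP//B3LYP-D3(BJ)/def2-SVP in the gas phase. The same zero in free energy gives a barrier of 15.6 kcal/mol in free energy (harmonic, 1 M) above the complex of the two partners at ωB97M-V/def2-TZVP//B3LYP-D3(BJ)/def2-SVP in the gas phase.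

Last, look at where the step leads. The path has a reaction energy of -73.7 kcal/mol in electronic energy between the minima at the two ends of the path at ωB97M-V/def2-TZVP//B3LYP-D3(BJ)/def2-SVP in the gas phase. It also has a reaction energy of -65.6 kcal/mol in electronic energy between the minima at the two ends of the path at B3LYP-D3(BJ)/def2-SVP in the gas phase.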